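`C[C:4]1=[C:5](C(=O)C(F)(F)F)[O:9][C:10](=[O:6])[C:1]1=[O:8]`

A: What changes in this step, and what does its computed barrier say for a further step of the same kind?

B: Take the groups around the reacting atoms as drawn: a methyl group stands on C4, and C5 carries a carbonyl group that bears a trifluoromethyl group. The step as drawn is `C[C:4]1=[C:5](C(=O)C(F)(F)F)[O:9][C:10](=[O:6])[C:1]1=[O:8]>>C[C:4]([C:5](C(=O)C(F)(F)F)=[O:9])=[C:1]=[O:8].[C-:10]#[O+:6]`. As drawn, from left to right, this step is a loss of carbon monoxide from a furan-2,3-dione to an alpha-oxoketene.

The reactant is a five-membered ring of C4, C5, O9, C10 and C1, with a double bond between C4 and C5. O9 links C5 to C10, and the ring carbons C1 and C10 carry the carbonyl oxygens O8 and O6. Two bonds break, O9-C10 and C10-C1, and no new bond forms between atoms that were apart. C10 leaves with O6 as carbon monoxide. C10-O6 is a double bond in the reactant and the triple bond of carbon monoxide in the product. In the open chain, O9-C5 rises to a double bond, and C5 is a ketone carbon next to the carbonyl group that bears the trifluoromethyl group. C4-C5 drops to a single bond. C1-C4 rises to a double bond, and C1 is the ketene carbon, bonded to C4 and O8 alone.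

A solvent model enters by single points alone, on the geometries optimised in the gas phase; the barriers told here are electronic energies, all at B3LYP-D3(BJ)/def2-SVP; barriers are heights above the reactant at its lowest located minimum. For this step the calculation gives a barrier of 34.6 kcal/mol in a conductor-like polarizable continuum model of acetonitrile and of 36.0 kcal/mol in the SMD (solvation model based on density) continuum model of acetonitrile, a shift of +1.4 kcal/mol with the change of model. Across the 368 steps counted in this class, the same change of model shifts the barrier by +1.2 kcal/mol in the median, and by +0.9 kcal/mol to +1.5 kcal/mol in eight of ten; this step, itself counted, lies within that span. With a further step of the class in view, the estimate of the barrier in the SMD model of acetonitrile is the value in the conductor-like model of acetonitrile plus 1.2 kcal/mol; the margin that goes with the estimate is 0.3 kcal/mol (so far does the span reach from its median); the margin tells how well the one model's barrier can stand in for the other's, nothing on either model's accuracy. For the step at hand, 34.6 kcal/mol plus 1.2 kcal/mol gives 35.8 kcal/mol, beside 36.0 kcal/mol computed in the SMD model of acetonitrile, a distance of 0.2 kcal/mol, inside the margin; had nothing been added, 1.4 kcal/mol would lie between the two.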